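Question: for the step `COc1ccccc1[C:8](=[O:5])[Si:7](C)(C)C>>COc1ccccc1[C:8][O:5][Si:7](C)(C)C`, which bonds change, what barrier does the calculation give, and what allowance does a next step of its class call for?

The step drawn here, read from left to right, is a 1,2-shift of silicon from carbon to oxygen in an acylsilane.

The bond to be made is Si7-O5, and the bond to be broken is Si7-C8. In the same step, C8-O5 drops to a single bond. Three labelled atoms take part in these changes: C8, O5 and Si7.

The reactant, `COc1ccccc1[C:8](=[O:5])[Si:7](C)(C)C`, has C8 as its carbonyl carbon. C8 carries three groups: O5 through a double bond, Si7 through a single bond, and a benzene ring through a single bond. That ring bears a methoxy group in the ortho position, on the ring carbon next to the one joined to C8. The methoxy oxygen is bonded to the ring and to a methyl group. Si7 has four single bonds, one to C8 and three to methyl groups. O5 is bonded to C8 alone. Neither side of the reaction is drawn with a formal charge.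

The benzene ring, the methoxy group and the three methyl groups on Si7 stay as drawn, and the ring remains attached to C8. The six-membered benzene ring is the one ring in each of the two drawn molecules.

The product, `COc1ccccc1[C:8][O:5][Si:7](C)(C)C`, has a new bond from O5 to Si7, which leaves O5 bridging C8 and Si7. Si7 still carries its three methyl groups, and C8 now bears two groups, the benzene ring and O5, as a carbene carbon.

On geometries from B3LYP-D3(BJ)/def2-SVP throughout: electronic energies in the gas phase, with barriers from the reactant at its lowest located minimum.

From B3LYP-D3(BJ)/def2-SVP to B3LYP-D3(BJ)/def2-TZVP this step's barrier goes from 36.8 kcal/mol to 33.2 kcal/mol: by -3.6 kcal/mol.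

In its class, 43 steps computed alike, the same change comes to -3.6 kcal/mol in the median and to between -3.9 kcal/mol and -3.2 kcal/mol in eight of ten: this step lies inside that span.

The barrier at B3LYP-D3(BJ)/def2-SVP with the class's median added came within 0.4 kcal/mol of the barrier at B3LYP-D3(BJ)/def2-TZVP in eight of ten or more of these steps: allow for as much on a next step of the class.

On this step itself 36.8 kcal/mol with the median added gives 33.2 kcal/mol, 0.0 kcal/mol from the 33.2 kcal/mol at B3LYP-D3(BJ)/def2-TZVP: within that allowance; taken as it is, the barrier at B3LYP-D3(BJ)/def2-SVP misses that at B3LYP-D3(BJ)/def2-TZVP by 3.6 kcal/mol; this step is itself among the 43 steps counted.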